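`C[C:7]#[N+:4][O-:3].COC(=O)[C:1]1=[CH:5]CCC1=O>>COC(=O)[C@:1]12C(=O)CC[C@H:5]1[C:7](C)=[N:4][O:3]2`

`C[C:7]#[N+:4][O-:3].O=C1CC[CH:5]=[C:1]1Br>>C[C:7]1=[N:4][O:3][C@@:1]2(Br)C(=O)CC[C@@H:5]12`

The two reactions drawn here belong to one class: read from left to right, each is a 1,3-dipolar cycloaddition of a nitrile oxide to an alkene.

What stays the same in the methoxycarbonyl member and the bromo member is the nitrile oxide and the ring skeleton of the alkene. The nitrile oxide carries a methyl group on C7, which is triply bonded to N4; N4 bears the formal positive charge and O3, bonded to it, the formal negative one. The alkene partner in each case is a five-membered carbon ring with a ketone: C1 is doubly bonded to C5 and also joined to the carbonyl carbon, and two methylene groups link that carbon round to C5, which carries one hydrogen. Two bonds form, C7-C5 and O3-C1, and no bond between two atoms is lost. C5-C1 drops to a single bond, and C7-N4, triple in the nitrile oxide, is drawn double in the product. The one group that is changed stands on C1, an atom of a forming bond: the methoxycarbonyl member has an ester group there, the bromo member a bromine atom. Each product is bicyclic: a new five-membered ring of C1, O3, N4, C7 and C5 shares C1-C5 with the carbon ring, the ketone stands next to C1, and C1 still carries its ester group or bromine atom.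

The level B3LYP-D3(BJ)/def2-SVP and the gas phase hold for every barrier here; the zero of both barriers is the separated molecules; no lower barrier is named where the two lie within 1.0 kcal/mol; one set of geometries, from B3LYP-D3(BJ)/def2-SVP, serves both kinds of energy, and the harmonic frequencies come from there too; 298.15 K and 1 atm, ideal gas, are the conditions of the free energies; the free energy, unlike the electronic energy, counts that two separate molecules give up free motion to reach one saddle point.

In electronic energy, the methoxycarbonyl member has a barrier of 6.5 kcal/mol and the bromo member one of 9.4 kcal/mol: the methoxycarbonyl member has the lower one, by 2.9 kcal/mol.

The barriers in free energy are 19.8 kcal/mol for the methoxycarbonyl member and 22.4 kcal/mol for the bromo member; the gap is 2.6 kcal/mol, and the lower barrier is the methoxycarbonyl member's.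

The methoxycarbonyl member's barrier moves by +13.3 kcal/mol from electronic energy to free energy, the bromo member's by +13.0 kcal/mol; the gap, the bromo member's barrier less the methoxycarbonyl member's, goes from +2.9 kcal/mol to +2.6 kcal/mol: a move of 0.3 kcal/mol.

Among 781 counted pairs that 884 reactions of the class form, a barrier's move has a median size of 13.0 kcal/mol, a gap's move one of 0.4 kcal/mol, and eight of ten gaps move by no more than 0.8 kcal/mol; where the gap is called in electronic energy, in 445 pairs, the order holds in free energy in 367, turns in none and is too close to call in 78; this pair is among those counted.

Should a further pair of this class come up, what the gap is in electronic energy serves as the estimate in free energy, and 0.8 kcal/mol is what eight of ten keep within; a single barrier is another matter: its median move, 13.0 kcal/mol, is at least twice the gap's, 0.4 kcal/mol; these numbers are on the change of the kind of energy alone, not on how true the harmonic treatment is.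

This pair's gap moves by 0.3 kcal/mol, within the 0.8 kcal/mol that eight of ten keep; the order of the two holds, with the methoxycarbonyl member the lower in electronic energy as in free energy.

How often such an estimate holds was counted on some computed cases of the class; for further cases it may hold less often.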